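Read the drawing first. The allyl case is `C=CC[N:6]=[N+:2]=[N-:7].c1cc([C:4]#[CH:1])co1>>C=CC[n:6]1[n:2][n:7][cH:1][c:4]1-c1ccoc1`: the azide `C=CC[N:6]=[N+:2]=[N-:7]` meets the alkyne `[CH:1]#[C:4]c1ccoc1`, two bonds form, N6-C4 and N7-C1, and a five-membered ring closes in `C=CC[n:6]1[n:2][n:7][cH:1][c:4]1-c1ccoc1`. C4 carries the furan ring and C1 keeps its hydrogen. N6 keeps its group, and N6 and C4 are now joined, so group and furan ring stand on neighbouring ring atoms. The vinyl case uses the same alkyne with the azide `C=CN=[N+]=[N-]`.

The one change sits on N6, an atom that gains a bond. In the allyl group a methylene stands between N6 and the carbon-carbon double bond; in the vinyl group that double bond is attached straight to N6. Open questions: what does this do to the barrier? Does anything show at N6-C4, and at N7-C1, the bond on the other end of the azide? Where does each reaction end?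

Now the barrier. The setting, unless another is named: electronic energy, ωB97M-V/def2-TZVP//B3LYP-D3(BJ)/def2-SVP, the gas phase, with a barrier measured from the separated molecules. In the calculation, from the vinyl member to the allyl member the barrier in electronic energy above the separated molecules at ωB97M-V/def2-TZVP//B3LYP-D3(BJ)/def2-SVP in the gas phase goes down by 1.3 kcal/mol, from 20.2 kcal/mol to 18.9 kcal/mol.

On to the two transition states. By bond order is meant the Wiberg bond order in the IAO basis, by charge the IAO charge, at B3LYP-D3(BJ)/def2-SVP. The bond to ask about now is N6-C4, the one on the substituted nitrogen. In the optimised structures, N6-C4 at the transition state of the allyl member, 2.24 Å, is shorter than that bond at the transition state of the vinyl member, 2.28 Å. Then N7-C1, on the terminal nitrogen: the vinyl member shows an N7-C1 distance of 2.09 Å at the transition state of the vinyl member, and the allyl member has an N7-C1 distance of 2.12 Å at the transition state of the allyl member.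

How do the two new bonds compare inside one member? For vinyl, N6-C4 at the transition state of the vinyl member, 2.28 Å, is longer than N7-C1, 2.09 Å. For allyl, N7-C1 at the transition state of the allyl member, 2.12 Å, is shorter than N6-C4, 2.24 Å, and N7-C1 and N6-C4 are about equally far along at the transition state of the allyl member. Where on the path do these structures stand? Computed for the pair, the transition state is early in both members.

Charges next, on the azide ends. At N6, the vinyl member has a charge of -0.19 e on N6 at the transition state of the vinyl member, and the allyl member has a charge of -0.21 e on N6 at the transition state of the allyl member. At the terminal nitrogen, the charge on N7 at the transition state of the allyl member, -0.16 e, is more negative than that at the transition state of the vinyl member, -0.13 e. On the alkyne side, the two members are about the same in the charge on C4 and the charge on C1, all at the transition state.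

Where the step ends: The reaction energy in electronic energy between the separate, relaxed molecules of the two sides at ωB97M-V/def2-TZVP//B3LYP-D3(BJ)/def2-SVP in the gas phase for the allyl member, -75.3 kcal/mol, is lower than that for the vinyl member, -70.7 kcal/mol.

One last look at the barrier, now at the geometry's own level: the barrier in electronic energy above the separated molecules at B3LYP-D3(BJ)/def2-SVP in the gas phase for the vinyl member, 13.8 kcal/mol, and that for the allyl member, 12.9 kcal/mol, are about the same.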